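Notes to self on one step that I want to be able to run in my head: `CC[C:1]#[N:4].C[NH:7][CH2:3][CH3:2]>>[CH2:2]=[CH2:3].CC/[C:1](=[N:4]/[H])[NH:7]C`.

The forecaster thought this step should be costly, and it thought so straight from the drawing.

Partner A is `CC[C:1]#[N:4]`, which bears C1 and N4, and partner B is `[CH3:2][CH2:3][NH:7]C`, which bears C2, C3, N7 and H2. On the left, N7 carries a methyl group and a hydrogen and is joined to C3, and C3 is joined to C2, which holds H2. C1 carries an ethyl group and is triply bonded to N4. On the right, C2 and C3 have left as ethylene, C1 bears N7 and the ethyl group and a double bond to N4, and the former H2 sits on N4. N7-C1 and H2-N4 form, while C2-H2 and C3-N7 break. C3-C2 rises to a double bond. C1-N4 goes from triple to double as drawn. The reacting atoms C1, N4, H2, C2, C3 and N7 make a ring of six atoms at the transition state.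

The forecaster reasoned that a saturated carbon-hydrogen bond at C2 would have to be cleaved along with a strong carbon-nitrogen single bond at C3. The forecaster argued that the compensation would come from a new carbon-nitrogen pi bond, the nitrogen-hydrogen bond and the pi bond of ethylene, but it was mistaken about the first: the new N7-C1 bond is a sigma bond, and C1-N4 loses a pi bond. The forecaster judged C1 to be only weakly electrophilic, with an ethyl group beside it that would offer no activation. The forecaster judged N7 a nucleophile with no special push. The forecaster reasoned that the nearly linear nitrile would have to bend and that the ethyl group of the amine would have to swing back toward N4. The forecaster concluded that all of this would go into the barrier. The forecaster reasoned that the products would lie above the complex of the two partners, so the transition state should be late. It expected the hydrogen transfer to be well advanced by then, with C2-H2 clearly stretched. It expected C3-N7 to be largely broken.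

Now the calculation. The path runs in one stage. Energies are given in electronic energy at ωB97M-V/def2-TZVP//B3LYP-D3(BJ)/def2-SVP in the gas phase, unless something else is named, and a barrier is counted from the complex of the two partners. Two heights go into these notes. The one I keep as a side note is a barrier of 61.2 kcal/mol in electronic energy above the separated molecules at B3LYP-D3(BJ)/def2-SVP in the gas phase. The one to remember is a barrier of 73.5 kcal/mol in electronic energy above the complex of the two partners at ωB97M-V/def2-TZVP//B3LYP-D3(BJ)/def2-SVP in the gas phase. The blind forecast of 58.0 kcal/mol for the barrier in electronic energy above the complex of the two partners at ωB97M-V/def2-TZVP//B3LYP-D3(BJ)/def2-SVP in the gas phase was 15.5 kcal/mol too low. The step as a whole comes with a reaction energy of 12.0 kcal/mol in electronic energy between the minima at the two ends of the path at ωB97M-V/def2-TZVP//B3LYP-D3(BJ)/def2-SVP in the gas phase.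

What do the partners pay at the saddle point? The electronic distortion energy of partner A at B3LYP-D3(BJ)/def2-SVP in the gas phase, 27.3 kcal/mol, is smaller than that of partner B, 48.6 kcal/mol. Set beside those two costs is an electronic interaction energy of -14.8 kcal/mol between the two distorted partners at the transition state at B3LYP-D3(BJ)/def2-SVP in the gas phase.

Charges are IAO charges and bond orders are Wiberg bond orders in the IAO basis, at B3LYP-D3(BJ)/def2-SVP. Now the bonds, one at a time, with the breaking ones at the top of the page. For the bond to the migrating hydrogen, the values to note are a C2-H2 distance of 1.10 Å at the reactant end of the path and a C2-H2 distance of 1.47 Å at the transition state. The forecast of 1.38 Å for C2-H2 was 0.09 Å too short, which counts as a hit. The other breaking bond shows a C3-N7 distance of 1.46 Å at the reactant end of the path and then a C3-N7 distance of 1.71 Å at the transition state. The forecast of 2.05 Å for C3-N7 was 0.34 Å too long. The new bond to C1 shows an N7-C1 distance of 1.57 Å and then an N7-C1 distance of 1.38 Å at the product end of the path. The new bond to H2 shows an H2-N4 distance of 1.25 Å at the transition state and then an H2-N4 distance of 1.03 Å at the product end of the path.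

Next, the bond orders, pair by pair. The bond order of H2-N4 at the transition state, 0.50, is smaller than that of N7-C1, 0.80. The bond order of C3-N7 at the transition state, 0.69, is larger than that of C2-H2, 0.40. The two bonds that change order show C1-N4 with a bond order of 2.08 at the transition state and C3-C2 with a bond order of 1.23.

Charge moves as well. Partner A has taken up 0.28 e of charge at the transition state, and partner B has given up 0.28 e of charge at the transition state. I also note a charge of -0.26 e on N4 at the reactant end of the path and a charge of -0.46 e on N4 at the transition state. The matching pair for the carbon that gives up its hydrogen is a charge of -0.38 e on C2 at the reactant end of the path and a charge of -0.55 e on C2 at the transition state.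

How far along is each bond at the saddle point? N7-C1 has covered 69% of the way to its product bond order, and H2-N4 has covered 55% of the way to its product bond order. C2-H2 has covered 59% of the way to its product bond order, and C3-N7 has covered 32% of the way to its product bond order. Along the path C3-N7 lags behind N7-C1, and along the path C2-H2 and H2-N4 change together. On average the four forming and breaking bonds stand at 53% of their change in bond order at the transition state. The blind forecast that the transition state would be late does not hold: this is a central transition state.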